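Start at the reactant end of the path, before any bond has started to change. Two molecules stand there, and the reaction as drawn takes them to one: `C[C:6]#[N+:9][O-:8].O=[N+]([O-])/[CH:7]=[CH:5]/C(F)(F)F>>C[C:6]1=[N:9][O:8][C@H:5](C(F)(F)F)[C@H:7]1[N+](=O)[O-]`.

As drawn, from left to right, this step is a 1,3-dipolar cycloaddition of a nitrile oxide to an alkene.

What is each molecule? The nitrile oxide, `C[C:6]#[N+:9][O-:8]`, is a chain of C6, N9 and O8. C6 and N9 share a triple bond, N9 carries a formal positive charge, and O8, at the end of the chain, carries a formal negative charge. The alkene, `O=[N+]([O-])/[CH:7]=[CH:5]/C(F)(F)F`, has C7 and C5 as its two doubly bonded carbons, and its two substituents are drawn trans across that double bond.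

Which groups sit at the reacting atoms? C6 bears a methyl group. C7 bears a nitro group and one hydrogen, with the nitrogen of the nitro group bonded directly to C7. C5 bears a trifluoromethyl group and one hydrogen, so its three fluorines stand on the carbon next to C5. N9 and O8 carry no substituent at all.

Which new bonds join the two molecules? C6-C7 forms, linking the methyl-bearing carbon of the nitrile oxide to the nitro-bearing carbon of the alkene. O8-C5 forms, linking the oxygen to the carbon that bears the trifluoromethyl group.

What becomes of the bonds already there? C6-N9 drops to a double bond, and C7-C5 drops to a single bond. N9-O8 is drawn as a single bond on both sides of the reaction. No atom leaves either molecule.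

What stands at the product end? The product is `C[C:6]1=[N:9][O:8][C@H:5](C(F)(F)F)[C@H:7]1[N+](=O)[O-]`. Its ring runs from C6 through N9, O8, C5 and C7 and closes back on C6. The formal charges on N9 and O8 are gone, while the nitro group keeps its own. The methyl group stays on C6, and C5 and C7 are each drawn as a stereocentre, still holding their hydrogen and their group.

What lies between these two ends? At the saddle point the reacting atoms C6, C7, C5, O8 and N9 form a ring of five atoms.

A bond's progress is the share made of its change in Wiberg bond order from end to end of the path; the energies, electronic, in the gas phase, at B3LYP-D3(BJ)/def2-SVP, count from the complex of the two partners.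

11.6 kcal/mol up to the saddle point, -35.7 kcal/mol from end to end of the path.

The saddle point has C6-C7 at 2.23 Å (bond order 0.28) and O8-C5 at 2.13 Å (bond order 0.29).

There the two forming bonds have come 29% of their way on the mean; in its class, 1,461 steps computed alike, the median is 26% and eight of ten lie between 21% and 31%: this step lies inside that span.

Halved at the median of their reaction energies, -34.6 kcal/mol, these steps show a median of 24% at the saddle points of the more downhill half and of 29% in the other half: in this class the bonds have come less far at the saddle points of the more downhill steps; this step is of the more downhill half.

Three classes computed alike, in the order of their median reaction energies, each with that median and with the median of how far the bonds have come at its saddle points: this step's own class, 1,461 steps: -34.6 kcal/mol, 26%; 209 steps of the kind a four-electron ring opening of a 2H-oxete: -27.6 kcal/mol, 48%; 210 steps of the kind an electrocyclic ring opening of a cyclobutene: -9.5 kcal/mol, 45%. On the same geometries the more reliable ωB97M-V/def2-TZVP puts this step's reaction energy about 6 kcal/mol lower than B3LYP-D3(BJ)/def2-SVP does, which would make it about -42 kcal/mol. At ωB97M-V/def2-TZVP the median reaction energy for this step's class would be about -45 kcal/mol in place of -34.6 kcal/mol.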